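Two bonds concern us in `CC(C)[C:6](=[O:2])[C@:3](O)([O-:1])[CH:4]1CCC1>>CC(C)[C@@:6]([O-:2])([C:3](O)=[O:1])[CH:4]1CCC1`: C4-C6 forms and C3-C4 breaks. Let us read the drawing slowly. On the left, C3 carries a hydroxyl group, the oxygen O1 with its formal negative charge, and the ring carbon C4, and it is bonded to the ketone carbon C6, which holds O2 and an isopropyl group. On the right, C4 stands on C6, and C3 is a carboxylic acid carbon bonded to C6. The formal negative charge now stands on O2. O1-C3 rises to a double bond, and C6-O2 drops to a single bond. The group that moves is a four-membered carbon ring.

The step drawn here, read from left to right, is a 1,2-shift of a carbon group in the hydroxide adduct of an aliphatic 1,2-diketone, the migration step of the benzilic acid rearrangement.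

In front of us stand a saddle point and several numbers that can be called its barrier. How high is it in bare electronic energy? How far does that number move as we pass from one kind of energy to the next? And where does the step end, relative to where it starts?

Let us fix our convention here: energies are given in electronic energy at ωB97M-V/def2-TZVP//B3LYP-D3(BJ)/ma-def2-SVP (with p functions on hydrogen) in a conductor-like polarizable continuum model of water and a barrier is counted from the minimum at the reactant end of the path, unless something else is named; the geometries were optimised in that medium too. We start from the bare electronic energy, and the calculation gives a barrier of 21.8 kcal/mol above the minimum at the reactant end of the path, in electronic energy at ωB97M-V/def2-TZVP//B3LYP-D3(BJ)/ma-def2-SVP (with p functions on hydrogen) in a conductor-like polarizable continuum model of water. Next we bring in zero-point energy, and the saddle point has a barrier of 20.7 kcal/mol above the minimum at the reactant end of the path, in electronic energy with zero-point energy at ωB97M-V/def2-TZVP//B3LYP-D3(BJ)/ma-def2-SVP (with p functions on hydrogen) in a conductor-like polarizable continuum model of water. Moving on to enthalpy, we write a barrier of 20.3 kcal/mol above the minimum at the reactant end of the path, in enthalpy at ωB97M-V/def2-TZVP//B3LYP-D3(BJ)/ma-def2-SVP (with p functions on hydrogen) in a conductor-like polarizable continuum model of water on the board. Free energy is the next column on the board, and there we write a barrier of 21.2 kcal/mol above the minimum at the reactant end of the path, in free energy (harmonic, 1 atm) at ωB97M-V/def2-TZVP//B3LYP-D3(BJ)/ma-def2-SVP (with p functions on hydrogen) in a conductor-like polarizable continuum model of water.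

The treatment of low modes after Grimme gives each vibration an entropy between that of a harmonic oscillator and that of a free rotor, closer to the rotor the softer the vibration, while zero-point energy and enthalpy stay harmonic. Treated that way, the low modes leave us with a barrier of 21.1 kcal/mol above the minimum at the reactant end of the path, in free energy (low modes after Grimme, 1 atm) at ωB97M-V/def2-TZVP//B3LYP-D3(BJ)/ma-def2-SVP (with p functions on hydrogen) in a conductor-like polarizable continuum model of water. Then comes the standard state, and for the harmonic treatment we note a barrier of 21.2 kcal/mol above the minimum at the reactant end of the path, in free energy (harmonic, 1 M) at ωB97M-V/def2-TZVP//B3LYP-D3(BJ)/ma-def2-SVP (with p functions on hydrogen) in a conductor-like polarizable continuum model of water. The low-mode treatment at that standard state carries a barrier of 21.1 kcal/mol above the minimum at the reactant end of the path, in free energy (low modes after Grimme, 1 M) at ωB97M-V/def2-TZVP//B3LYP-D3(BJ)/ma-def2-SVP (with p functions on hydrogen) in a conductor-like polarizable continuum model of water.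

Last, we ask where the step leads. The step has a reaction energy that comes to -4.4 kcal/mol between the minima at the two ends of the path, in electronic energy at B3LYP-D3(BJ)/ma-def2-SVP (with p functions on hydrogen) in a conductor-like polarizable continuum model of water. The path shows a reaction energy that comes to -6.0 kcal/mol between the minima at the two ends of the path, in electronic energy at ωB97M-V/def2-TZVP//B3LYP-D3(BJ)/ma-def2-SVP (with p functions on hydrogen) in a conductor-like polarizable continuum model of water.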